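The forecaster could see the drawn structures, the bonds that change, the level, the medium and what was being asked. It could see no number of the calculation: no energy, no distance, no bond order. Whatever it said about the barrier and the saddle point therefore had to come from the molecule as drawn.

The step as drawn is `NC(=O)/[CH:6]=[CH:5]/[CH:8]=[CH:7]/CCCC[CH:2]=[CH2:4]>>NC(=O)[C@H:6]1[CH2:4][C@@H:2]2CCCC[C@H:7]2[CH:8]=[CH:5]1`. As drawn, from left to right, this step is an intramolecular Diels-Alder reaction.

The labels can be read along the open chain. A conjugated diene runs through C6, C5, C8 and C7. The primary amide group stands on C6. Four methylene carbons link C7 to C2, and C2 is double-bonded to the terminal carbon C4. Two bonds form, C7-C2 and C6-C4. C7-C2 closes a six-membered ring through the four methylene carbons. C6-C4 closes another six-membered ring, made up of C6, C5, C8, C7, C2 and C4. The two rings share the new C7-C2 bond, and the amide group stays on C6. In the product, C8-C5 rises to a double bond. C7-C8, C5-C6 and C2-C4 each drops to a single bond.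

The forecaster reasoned that the amide group would draw electron density from C6. It reasoned that the terminal alkene would bring no activation of its own. The forecaster judged the electronic pairing to be weak. It thought that the tether would hold the two partners near each other. The forecaster assumed that a trans ring fusion would cost the tether somewhat more than a cis one. The forecaster inferred its barrier from these points.

For the two new bonds, the forecaster reasoned that the chain tying down C7-C2 would bring that bond further along than C6-C4. It also expected the amide-bearing C6 to tolerate a less developed bond, so C6-C4 should be noticeably longer than C7-C2. The forecaster pictured both bonds partly formed and a transition state roughly midway along the path.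

The saddle point on this path is trans at the ring fusion. Energies come next. The level is B3LYP-D3(BJ)/def2-SVP in the gas phase, the energies are given in enthalpy and a barrier is counted from the minimum at the reactant end of the path, unless something else is named. For the climb from the open chain to the saddle point, the calculation gives a barrier of 20.0 kcal/mol in enthalpy above the minimum at the reactant end of the path at B3LYP-D3(BJ)/def2-SVP in the gas phase. The blind forecast of 24.0 kcal/mol for the barrier in enthalpy above the minimum at the reactant end of the path at B3LYP-D3(BJ)/def2-SVP in the gas phase lies 4.0 kcal/mol over the calculated value. The step as a whole comes out with a reaction energy of -27.8 kcal/mol in enthalpy between the minima at the two ends of the path at B3LYP-D3(BJ)/def2-SVP in the gas phase.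

The geometry of the saddle point is the next question. The optimised structure has a C7-C2 distance of 2.27 Å at the transition state. The forecast of 2.15 Å for C7-C2 is 0.12 Å shorter than the calculated value and counts as a hit. The other forming bond stands at a C6-C4 distance of 2.20 Å. The forecast of 2.38 Å for C6-C4 is 0.18 Å longer than the calculated value. C7-C2 at the transition state, 2.27 Å, is longer than C6-C4, 2.20 Å. The forecast that C6-C4 would be the longer of the two does not hold. For scale, the closed product has a C7-C2 distance of 1.55 Å at the product end of the path and a C6-C4 distance of 1.55 Å.

Distances alone leave open how much bonding has developed. By bond order is meant the Wiberg bond order in the IAO basis, by charge the IAO charge. The computed saddle point carries a C7-C2 bond order of 0.36 at the transition state and a C6-C4 bond order of 0.38. Within the former diene it has a C7-C8 bond order of 1.46, a C8-C5 bond order of 1.42 and a C5-C6 bond order of 1.42. The former alkene shows a C2-C4 bond order of 1.50. Along the path the bonds change in one stage, and the calculation assigns a synchronicity of 0.97 at the transition state.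

How far has each forming bond come? C7-C2 has covered 37% of the way to its product bond order at the transition state, and C6-C4 has covered 39% of the way to its product bond order. At the transition state, C6-C4 and C7-C2 are about equally far along. The two forming bonds have made 38% of their change in bond order on average at the transition state. On the position of the saddle point along the path, the blind forecast that the transition state would be central does not hold: the transition state is early.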